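On seeing the structures, the forecaster thought of an acetyl group that moves from carbon to oxygen within one molecule. The reactant `[H]/N=[C:6](/[C:1](O)=[O:5])[C:3](C)=O` carries three groups on the imine carbon C6: the nitrogen, the acid carbon C1 and the acetyl carbon C3. In the product `C[C:3](=O)[O:5][C:1](O)=[C:6]=N` the acetyl carbon sits on O5, the oxygen that was drawn as the carbonyl oxygen of the acid. As drawn, C3-O5 forms and C6-C3 breaks. In the same step C1-C6 rises to a double bond and C1-O5 drops to a single bond. C6 ends up doubly bonded both to C1 and to nitrogen.

The forecaster pictured the reacting atoms in a four-membered cyclic arrangement. It reasoned that the migrating carbon would have to be bound in part to the departing carbon and to the arriving oxygen. It thought that the acetyl carbon should accept attack readily enough, and that the acid oxygen should serve as a fair attacking partner. The nitrogen was expected to take up the charge developing on C6. The forecaster argued that these features would help only somewhat, and that the barrier should therefore lie in the range it associated with four-centre acyl shifts. The forecaster assumed that the energy change over the step would be small. It concluded that the transition state should then be central, with the new carbon-oxygen contact expected to be partly made and the old carbon-carbon bond expected to be stretched to a like degree.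

The geometry comes before the energy. The ring of four atoms at the saddle point is made of C6, C1, O5 and C3, and the acetyl carbon is the member of it that changes partners. For the bond to oxygen, the optimised saddle point has a C3-O5 distance of 1.65 Å at the transition state, against a C3-O5 distance of 1.38 Å at the product end of the path. The blind forecast of 1.85 Å for C3-O5 at the transition state was 0.20 Å too long. For the bond to carbon, the starting value is a C6-C3 distance of 1.55 Å at the reactant end of the path, and the saddle point shows a C6-C3 distance of 2.12 Å at the transition state. On this second length, the forecast of 1.95 Å for C6-C3 was 0.17 Å too short.

Lengths alone do not say how far each bond has changed, and bond orders are the natural complement; here charges are IAO charges and bond orders are Wiberg bond orders in the IAO basis, at B3LYP-D3(BJ)/def2-SVP. In the calculation, C3-O5 stands at 57% of its change in bond order at the transition state, and C6-C3 stands at 68% of its change in bond order. The two ring bonds that only change their order appear as C1-C6 with a bond order of 1.26 and C1-O5 with a bond order of 1.26. The computed measure of how evenly the changes are spread is a synchronicity of 0.91 at the transition state, and the path runs in one stage. On average the two forming and breaking bonds stand at 62% of their change in bond order at the transition state. As to where the saddle point lies along the path, the blind forecast that the transition state would be central does not hold: the saddle point is late.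

The charges on the migrating carbon and its two partners can be followed from the reactant minimum to the saddle point. C3 carries a charge of 0.35 e on C3 at the reactant end of the path and a charge of 0.46 e on C3 at the transition state. For the carbon left by the acetyl group the values are a charge of 0.06 e on C6 at the reactant end of the path and a charge of -0.06 e on C6 at the transition state. The receiving oxygen has a charge of -0.45 e on O5 at the reactant end of the path and a charge of -0.39 e on O5 at the transition state.

The energies remain, and a convention is needed for them: the level is ωB97M-V/def2-TZVP//B3LYP-D3(BJ)/def2-SVP in the gas phase and the energies are given in electronic energy, unless something else is named; a barrier is counted from the minimum at the reactant end of the path. The two ends of the path are separated by a 40.2 kcal/mol reaction energy in electronic energy between the minima at the two ends of the path at ωB97M-V/def2-TZVP//B3LYP-D3(BJ)/def2-SVP in the gas phase. At this level the energy change over the step is larger than the forecaster had assumed. The climb to the four-membered saddle point comes out as a barrier of 65.1 kcal/mol in electronic energy above the minimum at the reactant end of the path at ωB97M-V/def2-TZVP//B3LYP-D3(BJ)/def2-SVP in the gas phase. The blind forecast of 43.0 kcal/mol for the barrier in electronic energy above the minimum at the reactant end of the path at ωB97M-V/def2-TZVP//B3LYP-D3(BJ)/def2-SVP in the gas phase was 22.1 kcal/mol too low.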